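The forecaster thought at once of a retro-ene fragmentation running around a ring of six atoms. The reactant is `C=C(/N=C(/C)N)C(C)C`, with labels `C=[C:4](/[N:9]=[C:1](/C)[NH2:6])[CH:5](C)C`. On the product side stand two molecules, `CCC` and `[H]/N=C(\C)N=C=C`.

What must change can be read off the drawings. H6 sits on N6 in the reactant and on C5 in the product: N6-H6 breaks and C5-H6 forms. C5-C4 breaks, and the isopropyl carbon C5 goes off with H6 as part of the small alkane. The remaining fragment keeps the chain N6, C1, N9, C4, with its double bonds drawn in new places.

The forecaster reasoned that the barrier should be high for two reasons. It argued that a carbon-carbon single bond has to be given up, and that the departing carbon would get no help beyond being secondary. It also thought that the product side would have to pay for a cumulated nitrogen-carbon-carbon unit, and that conjugation to the new imine would offset this only in part. Against that, the forecaster judged that a bond from nitrogen to hydrogen should stretch more easily than one from carbon to hydrogen. It expected the lone pairs of the two nitrogens to spread charge around the ring, so the barrier should come out below that of an all-carbon retro-ene. The forecaster assumed the step would cost energy overall, and it concluded that the transition state should therefore be late. It pictured the carbon-carbon bond as already long and expected the new bond from carbon to hydrogen to be fairly advanced but not complete.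

Now the geometry at the saddle point. The calculation gives lengths of 1.36 Å for C5-H6 and 1.34 Å for N6-H6 and 2.21 Å for C5-C4 at the transition state. A word on definitions is needed here: by bond order is meant the Wiberg bond order in the IAO basis, by charge the IAO charge, at B3LYP-D3(BJ)/def2-SVP on the data set's geometries. For the hydrogen between its two partners the calculation gives a C5-H6 bond order of 0.42 at the transition state and an N6-H6 bond order of 0.42. For the carbon-carbon bond it gives a C5-C4 bond order of 0.35. On how far each has come: C5-H6 has made 44% of its change in bond order, N6-H6 has made 54% of its change in bond order, and C5-C4 has made 64% of its change in bond order. Averaged over them, the three forming and breaking bonds have made 54% of their change in bond order on average. The backbone of the remaining fragment shows a C1-N6 bond order of 1.53, a C1-N9 bond order of 1.30 and a C4-N9 bond order of 1.54.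

Next the energies, and the convention for them: barriers are counted from the reactant as the data set optimised it on its own; unless something else is named they are given in electronic energy, in the gas phase, at B3LYP-D3/TZVP. The energies are the RGD1 data set's own, at B3LYP-D3/TZVP; the set assigned the saddle point to this reaction with a trained classifier and reports no path followed from it at a DFT level; bond orders and charges are ours, at B3LYP-D3(BJ)/def2-SVP on the data set's geometries. For the forward step the calculation gives a barrier in electronic energy at B3LYP-D3/TZVP in the gas phase (above the reactant as the data set optimised it on its own) that comes to 70.9 kcal/mol. Between the two sides it gives a reaction energy in electronic energy at B3LYP-D3/TZVP in the gas phase (between the molecules of the two sides, each as the data set optimised it on its own) that comes to 31.6 kcal/mol. For the way back it gives a reverse barrier of 39.3 kcal/mol in electronic energy at B3LYP-D3/TZVP in the gas phase (above the separate products, each as the data set optimised it on its own).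

What remains is the comparison, item by item. On the barrier: the blind forecast of 47.0 kcal/mol for the barrier in electronic energy at B3LYP-D3/TZVP in the gas phase (above the reactant as the data set optimised it on its own) was 23.9 kcal/mol too low. On the character of the saddle point: the blind forecast that the transition state would be late does not hold: this is a central transition state. On the bond that takes up the hydrogen: the blind forecast of 1.55 Å for C5-H6 at the transition state was 0.19 Å too long. On the carbon-carbon bond: the forecast of 2.20 Å for C5-C4 was 0.01 Å too short, which counts as a hit.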